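When the dipole `CC[N+:8](=[CH2:3])[O-:4]` meets the alkene `C[CH:1]=[CH2:7]`, which of four computed paths comes to the lowest barrier?

The dipole holds three reacting atoms in a row: C3, a methylene end doubly bonded to N8, then N8 with its ethyl group and a formal positive charge, then O4 with a formal negative charge. The alkene brings C1, which bears the methyl group, and C7, a methylene end. The two ends of the dipole, C3 and O4, each take one alkene carbon, and a five-membered ring closes. That can happen in two orientations. In `CC[N+:8](=[CH2:3])[O-:4].C[CH:1]=[CH2:7]>>CC[N:8]1[CH2:3][C@@H:1](C)[CH2:7][O:4]1`, C3-C1 and O4-C7 are the new bonds, and the substituted carbon ends up at carbon. In `CC[N+:8](=[CH2:3])[O-:4].C[CH:1]=[CH2:7]>>CC[N:8]1[CH2:3][CH2:7][C@H:1](C)[O:4]1`, C3-C7 and O4-C1 are the new bonds, and the substituted carbon ends up at oxygen. In either case C3-N8 and C1-C7 drop to single bonds. Each orientation comes in an exo and an endo form, with the same new bonds and the same drawn product, and the four paths go by these names: exo substituted carbon at carbon, endo substituted carbon at oxygen, exo substituted carbon at oxygen, endo substituted carbon at carbon.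

How far have the new bonds come at each transition state? How evenly do they share that change? How high is each barrier? And how does the charge lie on the reacting atoms? In what comes next, the charges are IAO charges and the bond orders are of Wiberg's kind, in the IAO basis, at B3LYP-D3(BJ)/def2-SVP.

Start with the exo substituted carbon at carbon path, where C3-C1 and O4-C7 are the new bonds. The two forming bonds have made 39% of their change in bond order on average at the transition state of the exo substituted carbon at carbon path. The structure shows a synchronicity of 0.93 at the transition state of the exo substituted carbon at carbon path. Next comes the endo substituted carbon at oxygen path, with C3-C7 and O4-C1 as new bonds. The two forming bonds have made 37% of their change in bond order on average at the transition state of the endo substituted carbon at oxygen path. The structure shows a synchronicity of 0.92 at the transition state of the endo substituted carbon at oxygen path. The exo substituted carbon at oxygen path closes C3-C7 and O4-C1 as well. The two forming bonds have made 37% of their change in bond order on average at the transition state of the exo substituted carbon at oxygen path. Its structure has a synchronicity of 0.90 at the transition state of the exo substituted carbon at oxygen path. The endo substituted carbon at carbon path closes C3-C1 and O4-C7. The two forming bonds have made 39% of their change in bond order on average at the transition state of the endo substituted carbon at carbon path. Its structure has a synchronicity of 0.92 at the transition state of the endo substituted carbon at carbon path. As for the place on the path, the transition state is early in all four paths.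

Now the energies. Unless something else is named, an energy here is an electronic energy at ωB97M-V/def2-TZVP on geometries from B3LYP-D3(BJ)/def2-SVP in the gas phase and a barrier is counted from the separated molecules. All four paths start from the same two molecules. In the calculation, in rising order of the barrier in electronic energy above the separated molecules at ωB97M-V/def2-TZVP//B3LYP-D3(BJ)/def2-SVP in the gas phase: the exo substituted carbon at oxygen path, 11.3 kcal/mol; the endo substituted carbon at oxygen path, 14.4 kcal/mol, and the exo substituted carbon at carbon path, 14.4 kcal/mol, and the endo substituted carbon at carbon path, 15.2 kcal/mol, about the same. For the exo pair, the exo substituted carbon at oxygen path is favoured over the exo substituted carbon at carbon path, of the paths computed. Between those two paths, the barrier in electronic energy above the separated molecules at ωB97M-V/def2-TZVP//B3LYP-D3(BJ)/def2-SVP in the gas phase of the exo substituted carbon at carbon path lies 3.1 kcal/mol above that of the exo substituted carbon at oxygen path. Between exo and endo at oxygen, the barrier in electronic energy above the separated molecules at ωB97M-V/def2-TZVP//B3LYP-D3(BJ)/def2-SVP in the gas phase of the endo substituted carbon at oxygen path lies 3.1 kcal/mol above that of the exo substituted carbon at oxygen path. Against the remaining path, the barrier in electronic energy above the separated molecules at ωB97M-V/def2-TZVP//B3LYP-D3(BJ)/def2-SVP in the gas phase of the endo substituted carbon at carbon path lies 3.9 kcal/mol above that of the exo substituted carbon at oxygen path. Across the series the calculation shows a range of 3.9 kcal/mol between the lowest and the highest value of the barrier in electronic energy above the separated molecules at ωB97M-V/def2-TZVP//B3LYP-D3(BJ)/def2-SVP in the gas phase in the series.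

What do the charges on the alkene carbons look like, path by path? The calculation has C1 with a charge of -0.16 e at the transition state of the exo substituted carbon at carbon path and C7 with a charge of -0.23 e. Next come C7 with a charge of -0.33 e at the transition state of the endo substituted carbon at oxygen path and C1 with a charge of -0.06 e. Then stand C7 with a charge of -0.33 e at the transition state of the exo substituted carbon at oxygen path and C1 with a charge of -0.06 e. The set ends with C1 with a charge of -0.16 e at the transition state of the endo substituted carbon at carbon path and C7 with a charge of -0.23 e. At the oxygen of the dipole there are O4 with a charge of -0.43 e at the transition state of the exo substituted carbon at carbon path and O4 with a charge of -0.45 e at the transition state of the endo substituted carbon at oxygen path. Beside them stand O4 with a charge of -0.46 e at the transition state of the exo substituted carbon at oxygen path and O4 with a charge of -0.44 e at the transition state of the endo substituted carbon at carbon path.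

On the product side, in rising order of the reaction energy in electronic energy between the separate, relaxed molecules of the two sides at ωB97M-V/def2-TZVP//B3LYP-D3(BJ)/def2-SVP in the gas phase: the exo substituted carbon at oxygen path, -35.9 kcal/mol, and the endo substituted carbon at oxygen path, -34.9 kcal/mol, about the same; the endo substituted carbon at carbon path, -33.4 kcal/mol, and the exo substituted carbon at carbon path, -33.4 kcal/mol, about the same. The optimisation that supplied the geometries yields barriers of its own, a barrier of 9.3 kcal/mol in electronic energy above the separated molecules at B3LYP-D3(BJ)/def2-SVP in the gas phase on the exo substituted carbon at carbon path and a barrier of 9.2 kcal/mol in electronic energy above the separated molecules at B3LYP-D3(BJ)/def2-SVP in the gas phase on the endo substituted carbon at oxygen path. Beside them stand a barrier of 6.1 kcal/mol in electronic energy above the separated molecules at B3LYP-D3(BJ)/def2-SVP in the gas phase on the exo substituted carbon at oxygen path and a barrier of 9.7 kcal/mol in electronic energy above the separated molecules at B3LYP-D3(BJ)/def2-SVP in the gas phase on the endo substituted carbon at carbon path.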